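Reacting atoms first, all on one open chain in `[H]/[N:4]=[C:8](/N)[C:5](N)=[C:6](C)C>>C[C:6]1(C)[C:5]2(N)[NH:4][C:8]21N`: N4 bears one hydrogen and is double-bonded to C8, C8 bears an amino group and is bonded to C5, C5 bears a second amino group and is double-bonded to C6, and C6 bears two methyl groups. The steps classed with this one are steps that start from one molecule, taken from a public data set and computed anew; they share one pattern of bonds with it: a carbon-carbon bond forms, a carbon-nitrogen bond forms, a carbon-carbon double bond becomes a single bond and a carbon-nitrogen double bond becomes a single bond. Membership goes by the changing bonds and by which of them share an atom, not by what else the molecule bears; the largest member has 9 non-hydrogen atoms. Note for later: here the carbon-carbon bond that forms is C8-C6, and the carbon-nitrogen bond that forms is C5-N4. Each new bond spans one atom of the chain: C8-C6 reaches across C5, and C5-N4 reaches across C8. C5-C6 drops to a single bond, and C8-N4 drops to a single bond. At the saddle point the reacting atoms N4, C8, C6 and C5 form a ring of four atoms. The product is bicyclic: two three-membered rings share C5 and C8, one closed by C6 and one by N4. C6 now bears its two methyl groups and two ring bonds, N4 its hydrogen and two ring bonds, and C5 and C8 each an amino group and three ring bonds. Geometries from B3LYP-D3(BJ)/def2-SVP; on them electronic energies in the gas phase, barriers from the minimum at the reactant end of the path. From B3LYP-D3(BJ)/def2-SVP to ωB97M-V/def2-TZVP this step's barrier goes from 84.8 kcal/mol to 86.1 kcal/mol: by +1.3 kcal/mol. Among the 91 steps of its class computed alike the median move is -2.8 kcal/mol; between -6.6 kcal/mol and +1.3 kcal/mol lie eight of ten: this step lies at the upper edge of that span. Here the allowance outweighs the class's median move, -2.8 kcal/mol; take the barrier at B3LYP-D3(BJ)/def2-SVP of a next step computed alike and add the median of its class; the barrier at ωB97M-V/def2-TZVP should lie within 4.1 kcal/mol of that: it held in eight of ten or more of these steps. On this step itself the barrier at B3LYP-D3(BJ)/def2-SVP lies 1.3 kcal/mol from the one at ωB97M-V/def2-TZVP; the median added brings it to 82.0 kcal/mol, 4.1 kcal/mol away: within the allowance; here the barrier at B3LYP-D3(BJ)/def2-SVP taken as it is lies nearer than the sum. This step belongs to the 91 steps counted.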